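Which bonds have to be made and broken, and between which labelled atoms, to carry `C#[C:3][CH:5](C)[O:1][C:8](=O)NC>>C[CH:5]=[O:1].C#[C:3][C:8](=O)NC` from left to right?

The steps classed with this one are steps that start from one molecule, taken from two public data sets and computed anew; they share one pattern of bonds with it: a carbon-carbon bond forms, a carbon-carbon bond breaks, a carbon-oxygen bond breaks and a carbon-oxygen single bond becomes a double bond. For the class it counts which bonds change and which of them share an atom, nothing else in the molecule; no member has more than 10 non-hydrogen atoms.

What does the reactant offer at its reacting atoms? The starting molecule `C#[C:3][CH:5](C)[O:1][C:8](=O)NC` is a carbamate with a terminal alkyne. Its four reacting atoms lie in one open chain, C3, C5, O1, C8. C3 is the inner carbon of the alkyne. C5 carries C3, O1, a methyl group and one hydrogen. O1 links C5 to C8. C8 is the carbonyl carbon, and it bears the carbonyl oxygen, O1 and a methylamino group.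

What happens along that chain? C8-C3 forms and joins the two ends of the chain. C5-C3 breaks, C8-O1 breaks, and C5-O1 rises to a double bond. At the saddle point C3, C5, O1 and C8 form a ring of four atoms. One molecule goes in and two come out.

What is new in the products? In `C[CH:5]=[O:1]`, which is acetaldehyde, C5 is now an aldehyde carbon. In `C#[C:3][C:8](=O)NC`, a secondary amide, C8 now bears the alkyne through C3 in place of O1.

Barriers from the minimum at the reactant end of the path, in electronic energy, in the gas phase, on geometries optimised at B3LYP-D3(BJ)/def2-SVP.

85.5 kcal/mol at B3LYP-D3(BJ)/def2-SVP, 89.7 kcal/mol at ωB97M-V/def2-TZVP: this step's barrier moves by +4.2 kcal/mol between the two. Of its class 107 steps are computed alike: for them that move has a median of +3.0 kcal/mol, and eight of ten lie between +0.7 kcal/mol and +5.0 kcal/mol: this step lies inside that span. Take the barrier at B3LYP-D3(BJ)/def2-SVP of a next step computed alike and add the median of its class; the barrier at ωB97M-V/def2-TZVP should lie within 2.3 kcal/mol of that: it held in eight of ten or more of these steps. With nothing added this step's barriers at B3LYP-D3(BJ)/def2-SVP and at ωB97M-V/def2-TZVP lie 4.2 kcal/mol apart; the sum with the median, 88.5 kcal/mol, is 1.2 kcal/mol off, within the allowance. This step belongs to the 107 steps counted.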